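On seeing `C(CCN1CCN(c2c(Cl)cccc2)CC1)n1c(=O)[c:2]([Cl:9])c(N2CCN(CC2)C(c2occc2)=O)cn1.[c:8]1(ccccc1)[O-:1]>>C1CN(CCN1c1ccccc1Cl)CCCn1c(=O)[c:2]([O:1][c:8]2ccccc2)c(cn1)N1CCN(CC1)C(=O)c1occc1.[Cl-:9]` the forecaster thought of the ring carbon C2 and the chlorine on it. The change drawn is an attack of an anionic nucleophile at an aromatic carbon that carries a halogen. As drawn, C2-O1 forms and C2-Cl9 breaks.

How open to attack should that ring be? The forecaster reasoned that the ring carbonyl beside C2 would withdraw electrons and polarise the ring. The forecaster argued that attack at C2 would push charge toward the neighbouring amino-bearing carbon and on to a ring nitrogen, not directly onto the carbonyl oxygen. The forecaster assumed that the piperazine nitrogen on that neighbouring carbon would feed electrons into the ring. The forecaster concluded that the ring would be only moderately activated.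

And the nucleophile? The forecaster judged that the phenoxide would be a weak, delocalised oxygen nucleophile that would give up its charge reluctantly.

How high should the barrier be? The forecaster assumed that the anion would sit firmly against polarised hydrogens of the substrate before attack, and that this stabilisation would add to the intrinsic cost. The forecaster reasoned that the amino group and the weak nucleophile would add to the climb as well. On these arguments the forecaster guessed one value.

What should the transition state look like? Chloride should be a good leaving group in the gas phase, and a stabilised adduct should be unlikely as an intermediate. The forecaster expected a single transition state, with the carbon-oxygen bond substantially formed and the carbon-chlorine bond clearly stretched.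

What does the calculation say? Behind both geometries and energies stands a neural network potential, OrbMol v2. The measure is gas-phase electronic energy, from the two partners' complex.

How high is the climb? Attack of the phenoxide on C2 costs a barrier of 22.0 kcal/mol. The blind guess of 22.0 kcal/mol for the barrier proved right to the printed digit. For the whole step the calculation reports a reaction energy of -24.0 kcal/mol, between the two end minima, with the products still together as one complex. Only one starting arrangement and conformer of the partners was followed.

Now the new bond, C2-O1. GFN2-xTB supplied the Wiberg bond orders and the charges. The saddle point shows C2-O1 of length 1.82 Å at the saddle point. The forecast of 1.85 Å for C2-O1 turned out 0.03 Å too long. The bonds at O1 carry C2-O1 with a bond order of 0.44 and C8-O1 with a bond order of 1.18. For comparison the computation shows C2-O1 at 1.38 Å at the path's end.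

One question remains: what of the bond to chlorine? The substrate shows C2-Cl9 of length 1.73 Å in the path's first minimum. The saddle point has C2-Cl9 with a bond order of 0.94 at the saddle point. That same picture holds C2-Cl9 measuring 1.76 Å at the transition state. The forecast of 2.05 Å for C2-Cl9 came out 0.29 Å too long. The potential imitates ωB97M-V with def2-TZVPD. One shift fitted to DFT on similar steps lowered the energy of the saddle point by three tenths of a kcal/mol.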